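The step as drawn is `FC(F)(F)/[CH:2]=[CH:4]/[CH:8]=[CH2:3].C[C:5](C=O)=[CH2:9]>>C[C@@:5]1(C=O)[CH2:3][CH:8]=[CH:4][C@H:2](C(F)(F)F)[CH2:9]1`. In the first molecule a trifluoromethyl group sits on C2, at one end of the four-carbon chain that runs C2, C4, C8, C3, and the other end, C3, is a methylene end. In the second molecule C5 bears a methyl group and a formyl group, and its partner C9 is a methylene end. Two bonds form, C3-C5 and C2-C9, and the product holds a six-membered ring with the methyl and formyl groups on C5 and the trifluoromethyl group on C2. C8-C4 rises to a double bond, while C3-C8, C4-C2 and C5-C9 each drop to a single bond.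

As drawn, from left to right, this step is a Diels-Alder reaction.

The saddle point and the minima on both sides were optimised at B3LYP-D3(BJ)/def2-SVP, and each further level is a single point on those geometries. At the saddle point the reacting atoms form a ring of six atoms, in the endo form, with the formyl group as the reference group. How high is the barrier at that level, and how far does the number differ at each of the others? What becomes of the reaction energy?

In what follows, unless something else is named, barriers are counted from the separated molecules and given in electronic energy, in the gas phase, at B3LYP-D3(BJ)/def2-SVP.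

Two levels keep the functional and change the basis set. For the first of these, with B3LYP-D3(BJ)/def2-SVP as the reference, B3LYP-D3(BJ)/6-31G(d)//B3LYP-D3(BJ)/def2-SVP moves the barrier, counted from the separated molecules, by no more than 0.2 kcal/mol, in electronic energy in the gas phase: the two values count as about the same. For the second, with B3LYP-D3(BJ)/def2-SVP as the reference, B3LYP-D3(BJ)/def2-TZVP//B3LYP-D3(BJ)/def2-SVP gives a barrier, counted from the separated molecules, that is 5.3 kcal/mol higher, in electronic energy in the gas phase.

Three levels remain, each on another functional. In the first of them, with B3LYP-D3(BJ)/def2-SVP as the reference, M06-2X/def2-TZVP//B3LYP-D3(BJ)/def2-SVP gives a barrier, counted from the separated molecules, that is 6.8 kcal/mol higher, in electronic energy in the gas phase. In the second, with B3LYP-D3(BJ)/def2-SVP as the reference, ωB97M-V/def2-TZVP//B3LYP-D3(BJ)/def2-SVP gives a barrier, counted from the separated molecules, that is 7.7 kcal/mol higher, in electronic energy in the gas phase. In the third, with B3LYP-D3(BJ)/def2-SVP as the reference, ωB97X-D/def2-TZVP//B3LYP-D3(BJ)/def2-SVP gives a barrier, counted from the separated molecules, that is 8.6 kcal/mol higher, in electronic energy in the gas phase.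

How high, then, does the saddle point stand at each level? In the calculation, the barrier in electronic energy above the separated molecules in the gas phase, always with the saddle point and the minima on both sides as optimised at B3LYP-D3(BJ)/def2-SVP, comes to 12.4 kcal/mol at B3LYP-D3(BJ)/def2-SVP, 12.2 kcal/mol at B3LYP-D3(BJ)/6-31G(d), 17.7 kcal/mol at B3LYP-D3(BJ)/def2-TZVP, 19.2 kcal/mol at M06-2X/def2-TZVP, 20.1 kcal/mol at ωB97M-V/def2-TZVP and 21.0 kcal/mol at ωB97X-D/def2-TZVP.

Now the reaction energies, in the same sequence of levels. The step carries a -42.3 kcal/mol reaction energy at B3LYP-D3(BJ)/def2-SVP in the gas phase, in electronic energy, between the separate, relaxed molecules of the two sides. Next in the sequence stand a -41.6 kcal/mol reaction energy at B3LYP-D3(BJ)/6-31G(d)//B3LYP-D3(BJ)/def2-SVP in the gas phase, in electronic energy, between the separate, relaxed molecules of the two sides and a -33.5 kcal/mol reaction energy at B3LYP-D3(BJ)/def2-TZVP//B3LYP-D3(BJ)/def2-SVP in the gas phase, in electronic energy, between the separate, relaxed molecules of the two sides. The three remaining levels close the sequence with a -42.4 kcal/mol reaction energy at M06-2X/def2-TZVP//B3LYP-D3(BJ)/def2-SVP in the gas phase, in electronic energy, between the separate, relaxed molecules of the two sides, a -44.3 kcal/mol reaction energy at ωB97M-V/def2-TZVP//B3LYP-D3(BJ)/def2-SVP in the gas phase, in electronic energy, between the separate, relaxed molecules of the two sides and a -42.9 kcal/mol reaction energy at ωB97X-D/def2-TZVP//B3LYP-D3(BJ)/def2-SVP in the gas phase, in electronic energy, between the separate, relaxed molecules of the two sides.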